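Good morning, everyone; take the reaction as it stands on the board: `CC(C)[C:6](C)=[C:1]=O.COC(=O)[CH:8]=[O:5]>>COC(=O)[C@H:8]1[C@:6](C)(C(C)C)[C:1](=O)[O:5]1`. What sits on the reacting atoms? Start on the left with the ketene, `C[C:6](=[C:1]=O)C(C)C`. Its terminal carbon, C6, carries two groups, a methyl group and an isopropyl group, and it bears no hydrogen. C6 is double-bonded to C1, and C1 is the central carbon of the chain, bound to nothing else but its own oxygen, again by a double bond. Now the partner, `COC(=O)[CH:8]=[O:5]`. This one is an aldehyde: C8 carries one hydrogen and is double-bonded to O5. What stands next to C8? A methyl ester group, attached through its carbonyl carbon, which means the aldehyde carbon and the ester carbon are directly bonded. O5 carries nothing besides C8.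

As drawn, from left to right, this step is a [2+2] cycloaddition of a ketene with a carbonyl compound to a beta-lactone.

What has to change to get from left to right? Look at the product, `COC(=O)[C@@H:8]1[O:5][C:1](=O)[C@@:6]1(C)C(C)C`. It holds a four-membered ring. Walk round it and you meet C8, C6, C1 and O5, then C8 again. Two bonds form: C6-C8 joins the substituted carbon of the ketene to the aldehyde carbon, and C1-O5 joins the central carbon of the ketene to the aldehyde oxygen. Does anything break? As drawn, no. C6-C1 drops to a single bond, and C8-O5 drops to a single bond, and each partner keeps its own skeleton.

Where do the groups end up? C6 keeps its methyl and isopropyl groups and now has four carbon neighbours: the methyl carbon, the isopropyl carbon, C1 and C8. C8 keeps its hydrogen and its ester group, and it is now bonded to both C6 and O5. C1 keeps the double bond to its own oxygen, which stands outside the ring, and it has O5 as a new neighbour. O5 ends up between C1 and C8. The product is drawn with a defined configuration at C6 and at C8.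

Energies are electronic, at B3LYP-D3(BJ)/def2-SVP in the gas phase, counted from the complex of the two partners; how far a bond has come means the share made of its change in Wiberg bond order between the path's two ends. The barrier comes to 26.9 kcal/mol, the reaction energy to -29.4 kcal/mol. At the saddle point C6-C8 measures 2.13 Å (bond order 0.38) and C1-O5 measures 2.02 Å (bond order 0.29).

33%: so far, on the mean, the two forming bonds have come at the saddle point; over 342 steps of the class, computed alike, the median is 34%, and the middle eight tenths run from 29% to 41%: this step lies inside that span. These steps split at their median reaction energy, -30.7 kcal/mol: the more downhill half has its saddle points at a median of 32%, the other half at 36%: 4 points apart, the more downhill half the less far along, but step by step the tie is weak (a correlation of +0.33 between reaction energy and progress; under +0.50): in this class the two halves do not part clearly; this step is of the less downhill half. Three classes computed alike, in the order of their median reaction energies, each with that median and with the median of how far the bonds have come at its saddle points: 222 steps of the kind a diimide reduction of an alkene: -71.4 kcal/mol, 21%; this step's own class, 342 steps: -30.7 kcal/mol, 34%; 32 steps of the kind a [2+2] cycloreversion of a cyclobutanone to a ketene and an alkene: +22.7 kcal/mol, 52%. On a next step of this step's class allow for 7 points to either side of the class's median: eight of ten or more of its steps lie within that.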